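`CN(C)C(=O)C[C@@:6]1([F:2])[N:4]=[N:1]1>>CN(C)C(=O)C[C:6][F:2].[N:4]#[N:1]`

`CC(C)(C)OC[C@@:6]1(F)[N:4]=[N:1]1>>CC(C)(C)OC[C:6]F.[N:4]#[N:1]`

As drawn, from left to right, either reaction is a loss of dinitrogen from a diazirine to a carbene.

The single change between the two structures is one group on the side chain: the dimethylcarbamoyl member carries a dimethylcarbamoyl group where the tert-butoxy member carries a tert-butoxy group. In the dimethylcarbamoyl member, the carbonyl carbon of that group is the atom bonded to the methylene carbon of the side chain, and it bears the carbonyl oxygen and the dimethylamino nitrogen. In the tert-butoxy member, the ether oxygen is the atom bonded there, and it leads on to a carbon bearing three methyl groups. The rest is common to the two reactants. Each holds a three-membered diazirine ring, whose one carbon carries a fluorine and the side chain. C6 is that carbon; N4 and N1 are the ring nitrogens, doubly bonded to each other. In both reactions C6-N4 and C6-N1 break, and N4-N1 rises to a triple bond. The changed group sits further off from the reacting atoms: the methylene carbon lies between it and C6. Each reaction gives two products: dinitrogen, made up of N4 and N1, and a carbene in which C6 keeps the fluorine and the methylene carbon, with the changed group still bonded to that carbon.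

Both levels use one set of geometries, optimised at B3LYP-D3(BJ)/def2-SVP; two barriers that lie 1.0 kcal/mol or less apart count as too close to call; both members' barriers are counted from the reactant at its lowest located minimum; all barriers here are electronic energies in the gas phase. For the dimethylcarbamoyl member the barrier at B3LYP/def2-SVP is 36.0 kcal/mol, for the tert-butoxy member it is 37.1 kcal/mol: the two lie 1.1 kcal/mol apart, and the dimethylcarbamoyl member has the lower barrier. At B3LYP-D3(BJ)/def2-SVP, the dimethylcarbamoyl member has a barrier of 36.0 kcal/mol and the tert-butoxy member one of 36.8 kcal/mol: the two lie 0.8 kcal/mol apart, too close to call. The change from B3LYP/def2-SVP to B3LYP-D3(BJ)/def2-SVP moves the dimethylcarbamoyl member's barrier by 0.0 kcal/mol and the tert-butoxy member's by -0.3 kcal/mol; taken as the tert-butoxy member's barrier less the dimethylcarbamoyl member's, the gap is +1.1 kcal/mol at B3LYP/def2-SVP and +0.8 kcal/mol at B3LYP-D3(BJ)/def2-SVP, a move of 0.3 kcal/mol. Over 102 counted pairs, made of 78 reactions of this class, the median size of a barrier's move is 0.5 kcal/mol, that of a gap's move 0.4 kcal/mol; 0.7 kcal/mol or less is the move of eight gaps in ten; among the 61 pairs with a called gap at B3LYP/def2-SVP the order is the same at B3LYP-D3(BJ)/def2-SVP for 55, the other way round for none and too close to call for 6; this pair is among those counted. Should a further pair of this class come up, the gap at B3LYP-D3(BJ)/def2-SVP is usually found within 0.7 kcal/mol of the gap at B3LYP/def2-SVP; the barriers themselves move somewhat further: 0.5 kcal/mol in the median against 0.4 kcal/mol, less than twice as far; how true either level is lies outside these numbers. With 0.3 kcal/mol, the move of this pair's gap lies within the allowance of 0.7 kcal/mol; the dimethylcarbamoyl member has the lower barrier at B3LYP/def2-SVP; at B3LYP-D3(BJ)/def2-SVP the two are too close to call.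

How often such an estimate holds was counted on some computed cases of the class; for further cases it may hold less often.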